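Problem as set: for `C=[C:4](/[CH:5]=[N:7]\O)[CH:8](C)C>>C=[C:4]=[CH:5][N:7](O)[CH:8](C)C`, how high is the barrier, and what is the reaction energy? The convention wanted comes next. The saddle point and the energies are the RGD1 data set's: electronic energies at B3LYP-D3/TZVP in the gas phase, each side as the set optimised it. The set assigned the saddle point to this reaction with a trained classifier and reports no path followed from it at a DFT level. Bond orders (Wiberg, IAO basis) and IAO charges are ours, at B3LYP-D3(BJ)/def2-SVP on the set's geometries.

Solution, beginning with the drawn structures. In the reactant the isopropyl carbon C8 sits on C4, which also carries a terminal methylene group and C5, the carbon of the oxime unit. In the product C8 sits on N7, and C4 is the middle carbon of an allene. So C8-C4 breaks and C8-N7 forms. C4-C5 rises to a double bond, and C5-N7 drops to a single bond. The four reacting atoms C8, C4, C5 and N7 make a four-membered ring at the saddle point.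

What would one say without a computer? The forecaster reasoned that a saturated carbon has only one lobe to serve both partners at once (mistaken as a general rule, since a carbon that migrates with inversion uses two opposite lobes). It reasoned that neither partial bond would then be strong, so the barrier should be large. The forecaster thought that the two methyl groups on C8 and the hydroxyl group on N7 would take something off that barrier. For the geometry it pictured C8 bridging C4 and N7 at roughly equal, stretched distances, and it expected the contact to nitrogen to be slightly the shorter.

Geometry: the calculation puts C8-N7 at 2.26 Å and C8-C4 at 2.46 Å at the transition state. On the new bond: the forecast of 2.10 Å for C8-N7 was 0.16 Å too short. On the old bond: the forecast of 2.20 Å for C8-C4 was 0.26 Å too short. The bond orders at the same point show C8-N7 with a bond order of 0.36 and C8-C4 with a bond order of 0.36.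

Energy: the calculation gives a barrier of 93.3 kcal/mol above the reactant. On that number: the blind forecast of 54.0 kcal/mol for the barrier was 39.3 kcal/mol too low. For the two sides the calculation gives a reaction energy that comes to 30.2 kcal/mol. The back reaction has a reverse barrier of 63.1 kcal/mol above the product.

In short: a barrier of 93.3 kcal/mol above the reactant at B3LYP-D3/TZVP; a reaction energy of 30.2 kcal/mol at B3LYP-D3/TZVP.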